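`COC(=O)O[C:3]1=[C:4](C(=O)OC)[C@@H:1]2O[C@H:7]1[CH:6]=[CH:2]2`

I begin with what is drawn. C3 carries a carbonate oxygen. C4 carries an ester group. C3 and C4 share a double bond. C1 and C7 are the bridgeheads, and the ring oxygen is bonded to both. C2 and C6 share the other ring double bond, with C2 on C1 and C6 on C7. The reaction as drawn is `COC(=O)O[C:3]1=[C:4](C(=O)OC)[C@@H:1]2O[C@H:7]1[CH:6]=[CH:2]2>>COC(=O)O[C:3]#[C:4]C(=O)OC.o1[cH:1][cH:2][cH:6][cH:7]1`. The step drawn here, read from left to right, is a retro-Diels-Alder loss of an alkyne from a 7-oxanorbornadiene to a furan. I fix the bonds now: C1-C4 and C7-C3 break. On the right side, C3 and C4 share a triple bond. C1, C2, C6 and C7 sit in the furan with the oxygen.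

Now the expectations. The forecaster reasoned that the furan and the conjugated alkyne would be strong driving forces. It expected a barrier under that of a plain hydrocarbon bicyclic alkene. The two bonds should differ. The forecaster reasoned that stretching C1-C4 would place negative character on C4, where the ester group should delocalize it. The forecaster argued that stretching C7-C3 instead would put that character on C3 next to the oxygen, which should be disfavored. So C1-C4 should change before C7-C3. The forecaster reasoned that both bonds would need to be stretched a long way before the furan and the triple bond were realized, so the transition state should be late. It expected no intermediate and no plateau, and it pictured a single stage through one transition state.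

Now I go to the path. What follows is electronic energy at B3LYP-D3(BJ)/def2-SVP in the gas phase wherever nothing else is named, with each barrier counted from the minimum at the reactant end of the path. Bond orders are Wiberg bond orders in the IAO basis. I watch C1-C4 and C7-C3 on the climb. 27% into the stretch of the path in which the bonds change, the electronic energy at B3LYP-D3(BJ)/def2-SVP in the gas phase stands at 33.9 kcal/mol above the minimum at the reactant end of the path; C1-C4 is 2.11 Å long (bond order 0.57), C7-C3 is 1.61 Å long (0.84).

Where does the transition state lie? The transition state comes at 56% of the stretch of the path in which the bonds change. The blind forecast that the transition state would be late holds: judged by how far the bond changes have come, the transition state is late. For breaking C1-C4 and C7-C3 in this step, the calculation gives a barrier of 42.8 kcal/mol in electronic energy above the minimum at the reactant end of the path at B3LYP-D3(BJ)/def2-SVP in the gas phase. Right beside it stands a barrier of 49.4 kcal/mol in electronic energy above the minimum at the reactant end of the path at ωB97M-V/def2-TZVP//B3LYP-D3(BJ)/def2-SVP in the gas phase. The blind forecast of 28.0 kcal/mol for the barrier in electronic energy above the minimum at the reactant end of the path at B3LYP-D3(BJ)/def2-SVP in the gas phase lies 14.8 kcal/mol under the calculated value.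

Do C1-C4 and C7-C3 change together or one after the other? C1-C4 reaches half of its change at 33% of the stretch of the path in which the bonds change, and C7-C3 reaches half of its change at 56% of that stretch. The blind forecast that C1-C4 would change before C7-C3 along the path holds: along the path C1-C4 changes before C7-C3. For C1-C4 and C7-C3, I take the shape of the path next. The forecast that the path would run in one stage holds: along the path the bonds change in one stage.

I check C1-C4 and C7-C3 once more on the far side of the saddle point. 98% into the stretch of the path in which the bonds change, the electronic energy at B3LYP-D3(BJ)/def2-SVP in the gas phase stands at 33.6 kcal/mol above the minimum at the reactant end of the path; C1-C4 is 2.84 Å long (bond order 0.03), C7-C3 is 2.57 Å long (0.07). The point at 98% of that stretch is not the path's end: its energy stands 14.5 kcal/mol above the minimum at the product end of the path. Then comes a reaction energy in electronic energy between the minima at the two ends of the path at B3LYP-D3(BJ)/def2-SVP in the gas phase that comes to 19.1 kcal/mol.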